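`COC(=O)[CH:9]=[N+:4]=[N-:3].C[C:1](C)=[N:8]CC#N`

The ring of atoms in which the bonds change is the five-membered ring of the product, made up of C9, N4, N3, N8 and C1, and the step that closes it is drawn as `COC(=O)[CH:9]=[N+:4]=[N-:3].C[C:1](C)=[N:8]CC#N>>COC(=O)[C@H:9]1[N:4]=[N:3][N:8](CC#N)[C:1]1(C)C`. The step drawn here, read from left to right, is a 1,3-dipolar cycloaddition of a diazo compound to an imine. One reactant, `COC(=O)[CH:9]=[N+:4]=[N-:3]`, is methyl diazoacetate: a chain of C9, N4 and N3 with a formal positive charge on N4 and a formal negative charge on the terminal atom N3. Its carbon C9 carries the methyl ester group and one hydrogen. The other reactant, `C[C:1](C)=[N:8]CC#N`, is the imine formed from acetone and aminoacetonitrile: C1 bears two methyl groups, and N8 bears a cyanomethyl group. The product, `COC(=O)[C@H:9]1[N:4]=[N:3][N:8](CC#N)[C:1]1(C)C`, is a single neutral molecule, a triazoline. Two bonds form in the drawing: C9-C1 joins the two carbon ends, and N3-N8 joins the two nitrogen ends. No connection between atoms is gone on the product side. What disappears is double-bond character: C9-N4 drops to a single bond, and C1-N8 drops to a single bond. The formal charges on N4 and N3 have no counterpart in the product. C9, now a ring carbon bearing the ester group, is drawn with one definite configuration. For both reaction energies the reactant side's energy is taken off the product side's: a difference between the separate, relaxed molecules of the two sides; throughout this class two molecules become one; a single level serves throughout, B3LYP-D3(BJ)/def2-SVP in the gas phase, for geometries and harmonic frequencies too. For this step the calculation gives a reaction energy of -17.1 kcal/mol in electronic energy and of -12.5 kcal/mol with zero-point energy: its correction is +4.6 kcal/mol. Every vibration keeps some energy even at absolute zero, its zero-point energy; two molecules end as one, so free motion has turned into further vibrations, and the product side holds more zero-point energy. Leaving the class aside and counting all 22,029 computed steps in which two molecules become one, none larger than 28 non-hydrogen atoms, +4.5 kcal/mol is the median correction, and from +3.4 kcal/mol to +5.6 kcal/mol lie four in five; so a step of no known class is estimated by its electronic reaction energy plus 4.5 kcal/mol, with 1.1 kcal/mol as the margin. That count is mostly of cycloadditions, though, and a whole class of any kind can lie outside its margin. In this class by itself 68 steps are counted: a median correction of +4.9 kcal/mol, with four in five from +4.3 kcal/mol to +5.5 kcal/mol; this step's own correction lies inside that range. The reaction energy with zero-point energy of a further step of this class is estimated by its electronic reaction energy plus 4.9 kcal/mol, the margin being 0.6 kcal/mol (how far that range reaches from its median); neither margin says how accurate a reaction energy is at this level: each measures the spread of the correction. This step by the coarser rule: -12.6 kcal/mol, against -12.5 kcal/mol from the calculation, a gap of 0.1 kcal/mol, inside that rule's margin of 1.1 kcal/mol. Worked with the class's median, -17.1 kcal/mol plus 4.9 kcal/mol comes to -12.2 kcal/mol, 0.3 kcal/mol from the computed -12.5 kcal/mol, inside the class's margin of 0.6 kcal/mol; on this step the rule by the count of molecules is the closer of the two.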